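On seeing `[H]\N=[C:3](N)/[C:9](C)=[N:5]\[CH:2]=[CH:6]\N` set beside `[H]/N=[C:3](/N)[CH:6](N)[CH:2]=[N+:5]=[C-:9]C`, the forecaster thought of a migration: the amidine carbon C3 would travel along the chain of C9, N5, C2 and C6, from one end to the other. The drawn structures say what must happen for that. C3-C9 breaks and C3-C6 forms. C6, which carries an amino group, is drawn with four single bonds in the product, and the fragment left between C9 and C2 is drawn as a cumulated unit with a formal positive charge on N5 and a formal negative charge on C9.

The forecaster reasoned that the cost of the step should be governed by what the reactant gives up. It reasoned that a neutral, conjugated chain would be exchanged for a charge-separated fragment. The forecaster thought that the amino group on C6 could help that carbon to take up the migrating atom, and that the nitrogen atoms on C3 could support a carbon that is partly detached. In the forecaster's view neither effect would make up for the separation of charge. The step was therefore expected to run strongly uphill, and the transition state was expected to lie toward the product side. For the geometry, the forecaster pictured C3 bridging the two ends of the chain, and it expected the old bond to be the more stretched of the two contacts. A migration over this span toward a poorly stabilised product should, the forecaster argued, also cost a great deal of energy at the saddle point.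

The calculation locates one saddle point for the transfer, with a single imaginary frequency of 522i cm-1, and the path has a single stage. The geometry comes next, beginning with the new contact. The optimised structure has a C3-C6 distance of 1.71 Å at the transition state, set against a C3-C6 distance of 1.54 Å at the product end of the path. The blind forecast of 2.10 Å for C3-C6 at the transition state was 0.39 Å too long. The old bond starts from a C3-C9 distance of 1.52 Å at the reactant end of the path, and at the saddle point the computed structure shows a C3-C9 distance of 1.98 Å at the transition state. For this second distance, the forecast of 2.25 Å for C3-C9 was 0.27 Å too long.

How the two bonds share the motion at the saddle point is a separate question: of the stretching of the two forming and breaking bonds in the imaginary mode, C3-C9 makes up 85%.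

A note on the electronic analysis belongs here: the charges are IAO charges and the bond orders are of Wiberg's kind, in the IAO basis, at B3LYP-D3(BJ)/def2-SVP. By that analysis the saddle point has C3-C6 with a bond order of 0.74 at the transition state and C3-C9 with a bond order of 0.43. Expressed as progress, C3-C6 stands at 78% of its change in bond order, while C3-C9 stands at 55% of its change in bond order. The neighbouring bonds of the chain take part as well, with C2-C6 with a bond order of 1.06 and C2-N5 with a bond order of 1.56. The migrating carbon carries a charge of 0.24 e on C3 at the reactant end of the path and a charge of 0.21 e on C3 at the transition state; the carbon it leaves carries a charge of 0.11 e on C9 at the reactant end of the path and a charge of 0.05 e on C9 at the transition state. Over the pair of bonds, on average the two forming and breaking bonds stand at 66% of their change in bond order. As to where the saddle point lies along the path, the blind forecast that the transition state would be late holds: the transition state is late.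

The energies remain, and a convention is needed for them: energies are given in electronic energy at ωB97M-V/def2-TZVP//B3LYP-D3(BJ)/def2-SVP in the gas phase, unless something else is named, and a barrier is counted from the minimum at the reactant end of the path. The two ends of the path are separated by a 30.1 kcal/mol reaction energy in electronic energy between the minima at the two ends of the path at ωB97M-V/def2-TZVP//B3LYP-D3(BJ)/def2-SVP in the gas phase. At the level of the geometry optimisation itself the climb comes out as a 57.4 kcal/mol barrier in electronic energy above the minimum at the reactant end of the path at B3LYP-D3(BJ)/def2-SVP in the gas phase. A second functional on the same geometries yields a 60.6 kcal/mol barrier in electronic energy above the minimum at the reactant end of the path at M06-2X/def2-TZVP//B3LYP-D3(BJ)/def2-SVP in the gas phase. The reference value of this discussion is a 59.1 kcal/mol barrier in electronic energy above the minimum at the reactant end of the path at ωB97M-V/def2-TZVP//B3LYP-D3(BJ)/def2-SVP in the gas phase. The blind forecast of 47.0 kcal/mol for the barrier in electronic energy above the minimum at the reactant end of the path at ωB97M-V/def2-TZVP//B3LYP-D3(BJ)/def2-SVP in the gas phase was 12.1 kcal/mol too low.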